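What sits on the reacting atoms? In propene, `C=[CH:2]C`, C2 is the inner carbon of the double bond; it carries a methyl group and the hydrogen H2. In acetamide, `C[C:6](=O)[NH2:7]`, C6 is the carbonyl carbon, with a methyl group, the doubly bonded oxygen and the amino nitrogen N7 attached to it.

Which bonds have to change? The products are `C=[C:2](C)[C:6](C)=O` and `[NH3:7]`. Between the drawings, C6-C2 forms and N7-H2 forms, while C2-H2 breaks and C6-N7 breaks. The reacting atoms C2, H2, N7 and C6 make up a ring of four atoms at the transition state.

What would one expect from the structures alone? The forecaster reasoned that four atoms exchanging their bonds in so small a ring would overlap poorly, so that the barrier should be very high. It reasoned that the hydrogen on a double-bond carbon should be firmly bound, and that the amide's carbon-nitrogen bond should be strengthened by the neighbouring carbonyl oxygen. The forecaster thought that some polar character could ease the cost a little, with the acyl carbon drawing electrons from the alkene. For the geometry, the forecaster argued that the light hydrogen would move readily, so that C2-H2 should be well stretched while the new carbon-carbon bond should remain long. By change in bond order, it expected the bond to hydrogen to be the further advanced of the two.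

The energies are electronic energies at B3LYP-D3/TZVP in the gas phase, each side as the set optimised it, each molecule on its own: the energies and the saddle point come from the RGD1 data set, which assigned the saddle point to this reaction with a trained classifier and reports no path followed from it at a DFT level. Ours are the bond orders (Wiberg, IAO basis) and the IAO charges, at B3LYP-D3(BJ)/def2-SVP on the set's geometries.

How long are the four bonds at the saddle point? The optimised structure has C6-C2 at 2.12 Å and N7-H2 at 1.20 Å and C2-H2 at 1.52 Å and C6-N7 at 1.62 Å at the transition state. For the new carbon-carbon contact, the forecast of 2.00 Å for C6-C2 came out 0.12 Å too short, which counts as a hit. The forecast of 1.40 Å for C2-H2 came out 0.12 Å too short, which counts as a hit.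

How far has each bond come? On the breaking side, C2-H2 has made 69% of its change in bond order, and C6-N7 has made 39% of its change in bond order. On the forming side, C6-C2 has made 37% of its change in bond order, and N7-H2 has made 55% of its change in bond order. Setting the bond to hydrogen beside the carbon-carbon bond, the forecast that C2-H2 would be further along than C6-C2 at the transition state holds: at the transition state, C2-H2 is further along than C6-C2; by the shares of their change, 69% for C2-H2 and 37% for C6-C2. The two bonds at C6 can be compared as well: C6-N7 and C6-C2 are about equally far along at the transition state.

Which side does the saddle point look like? On average the four forming and breaking bonds stand at 50% of their change in bond order at the transition state, and the saddle point is central.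

How high is the barrier? The calculation finds a 73.2 kcal/mol barrier above the separate reactants. As to that height, the blind forecast of 68.0 kcal/mol for the barrier came out 5.2 kcal/mol too low.

How do the two sides compare? The products come out with a reaction energy of 8.7 kcal/mol. For the way back, ammonia and the enone face a reverse barrier above the separate products that comes to 64.5 kcal/mol.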